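`CC(=O)/[CH:3]=[N+:9](/C)[O-:8].N#C[C:5](C#N)=[CH2:1]>>CC(=O)[C@H:3]1[N:9](C)[O:8][C:5](C#N)(C#N)[CH2:1]1`

`C/[CH:3]=[N+:9](/C)[O-:8].N#C[C:5](C#N)=[CH2:1]>>C[C@H:3]1[N:9](C)[O:8][C:5](C#N)(C#N)[CH2:1]1`

The two reactions shown share their class: either one, taken from left to right as drawn, is a 1,3-dipolar cycloaddition of a nitrone to an alkene.

The acetyl member carries an acetyl group on C3 where the methyl member carries a methyl group, and this is the single change between the two drawings. On the left-hand side of each reaction stand two molecules. One is a nitrone, in which C3 is double-bonded to N9, N9 bears the positive formal charge, and O8, singly bonded to N9, bears the negative formal charge. The other is an alkene whose C1 is a methylene end, double-bonded to C5, and whose C5 bears two cyano groups. On the right-hand side of each reaction stands one molecule, a neutral five-membered ring running C3, N9, O8, C5, C1 and back to C3. Two bonds are new in it: C3-C1 forms, and O8-C5 forms. C3-N9 drops to a single bond, C1-C5 drops to a single bond, and the formal charges on N9 and O8 are gone. No bond breaks. The changed group sits on C3 on each side: directly on an atom whose bonds change.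

The level B3LYP-D3(BJ)/def2-SVP and electronic energy are common to the four reaction energies; which member has the lower, that is the more negative, reaction energy is said only for differences above 1.0 kcal/mol; right-hand side less left-hand side, taken between the separate, relaxed molecules of the two sides: that is either member's reaction energy; the four numbers rest on the structures optimised in the gas phase.

The acetyl member's reaction energy in the gas phase amounts to -19.7 kcal/mol, the methyl member's to -21.9 kcal/mol: a difference of 2.2 kcal/mol, and the methyl member lies lower.

The acetyl member has a reaction energy of -17.4 kcal/mol in a conductor-like polarizable continuum model of toluene, the methyl member one of -19.0 kcal/mol; the methyl member's reaction energy is the lower of the two, by 1.6 kcal/mol.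

On paper, the methyl member's reaction forwards and the acetyl member's backwards add up to an exchange, whose energy is the methyl member's reaction energy less the acetyl member's.

From the gas phase to the conductor-like model of toluene, +2.3 kcal/mol is the shift of the acetyl member's reaction energy and +2.9 kcal/mol that of the methyl member's: the difference goes from -2.2 kcal/mol to -1.6 kcal/mol, a change of 0.6 kcal/mol.

From 353 reactions of this class 286 pairs were formed and counted: a reaction energy shifts by 2.1 kcal/mol in the median, a difference by 0.4 kcal/mol (sizes only); eight in ten differences change by 0.7 kcal/mol at most; 195 pairs can be ranked in the gas phase, and in the conductor-like model of toluene the ranking is unchanged in 176, reversed in none and lost, as too close, in 19; this pair is part of that count.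

If the pair is a new one of this class, carry the difference in the gas phase over unchanged; eight times out of ten the difference in the conductor-like model of toluene lies within 0.7 kcal/mol of that; the ranking is kept in 176 of 195 ranked pairs; one reaction energy alone shifts by 2.1 kcal/mol in the median, at least double the 0.4 kcal/mol of a difference; agreement between the two settings is counted; the accuracy of the continuum model is a separate matter.

Carried over unchanged, this pair's difference would be off by 0.6 kcal/mol, within the 0.7 kcal/mol allowed; the methyl member stays the lower member, in the gas phase and in the conductor-like model of toluene.

How often such an estimate holds was counted on some computed cases of the class; for further cases it may hold less often.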